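Which bonds have to break in `COc1ccc([C:8]2=[CH:10][C@@H:4]3[CH:5]=[CH:7][C@H:2]2[C:9](=O)[O:6]3)cc1>>O=[C:9]=[O:6].COc1ccc(-[c:8]2[cH:2][cH:7][cH:5][cH:4][cH:10]2)cc1`? You need two of them gone, C2-C9 and C4-O6, and you will find no new pair of atoms joined on the product side.

The step drawn here, read from left to right, is a retro-Diels-Alder loss of carbon dioxide from the bicyclic adduct of a 2-pyrone and an alkyne.

What is the molecule on the left, `COc1ccc([C:8]2=[CH:10][C@@H:4]3[CH:5]=[CH:7][C@H:2]2[C:9](=O)[O:6]3)cc1`? It is a bicycle with two bridgeheads, C2 and C4, each carrying one hydrogen. Three bridges of two atoms run between them. In one, C8 and C10 share a double bond; in another, C5 and C7 share a double bond; the third is the lactone link, where the carbonyl carbon C9 is tied to C2 and the ring oxygen O6 is tied to C4. C8 carries a phenyl ring with a methoxy group para to the link, and C10 carries one hydrogen.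

And what stands on the right? You get two molecules. The first is `O=[C:9]=[O:6]`, built from C9, O6 and the carbonyl oxygen, and there C9-O6 rises to a double bond. The second is `COc1ccc(-[c:8]2[cH:2][cH:7][cH:5][cH:4][cH:10]2)cc1`, a biaryl. C2 and C4 have lost their partners from the lactone link, and the six-membered carbon ring that runs through them is now a benzene ring. What does that do to its bonds? C2-C7, C2-C8, C5-C4 and C4-C10, drawn single in the adduct, gain double-bond character, and C7-C5 and C8-C10, drawn double, give up part of theirs.

The geometries come from B3LYP-D3(BJ)/def2-SVP and stay the same at both levels; each reaction energy is taken between the separate, relaxed molecules of the two sides; the energies are electronic, in the gas phase. This step's reaction energy reads -45.5 kcal/mol at M06-2X/def2-TZVP and -43.2 kcal/mol at ωB97M-V/def2-TZVP; the shift is +2.3 kcal/mol. Over 367 counted steps of this class, the shift has its median at +2.7 kcal/mol; +2.4 kcal/mol to +3.2 kcal/mol holds eight of ten; this step, one of those counted, lies under that span. For a further step of this class, add 2.7 kcal/mol to the value at M06-2X/def2-TZVP, and the result estimates its reaction energy at ωB97M-V/def2-TZVP, with a margin of 0.5 kcal/mol, that span's farthest reach from its median; what the margin covers is the shift's spread among the counted steps, not the error of either level. For this step the rule yields -45.5 kcal/mol plus 2.7 kcal/mol, that is -42.8 kcal/mol, where ωB97M-V/def2-TZVP gives -43.2 kcal/mol, 0.4 kcal/mol away, inside the margin; since the margin is the span's longer side, a step beyond the end nearer the median can still lie inside it.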